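Bonds to make and break, reading `F[C:9]([C+](Cl)[CH:5]=[CH2:4])=[CH2:6]>>F[C:9]1=C(Cl)[CH+:5][CH2:4][CH2:6]1`: C4-C6 forms, C4-C5 drops to a single bond, and C9-C6 drops to a single bond. The step drawn here, read from left to right, is a 4 pi electrocyclic ring closure of a pentadienyl cation.

Reactant first, for my own later reference. `[CH2:4]=[CH:5][C+](Cl)[C:9](=[CH2:6])F` is an open chain of five carbons with one positive formal charge. Walking along the chain: C6 is a methylene end, double-bonded to C9. C9 bears the fluorine and has a single bond to the middle carbon of the chain. That middle carbon has no label; it bears the chlorine and, as drawn, the formal positive charge. It also has a single bond to C5. C5 bears one hydrogen and is double-bonded to C4, the other methylene end. The two chain ends are therefore C4 and C6, and each bears two hydrogens and no other substituent. Both halogens are on interior carbons, on neighbouring atoms of the chain, and C5 is the one interior carbon with a hydrogen.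

The product `F[C:9]1=C(Cl)[CH+:5][CH2:4][CH2:6]1` is a five-membered carbocycle, still with one positive formal charge. What is new in it: the ring itself, closed through the bond between the former chain ends; a double bond between C9 and the chlorine-bearing carbon; and the formal positive charge, now drawn on C5, which keeps its one hydrogen. C4 and C6 are now ring methylene carbons. The fluorine and the chlorine stay on their carbons, and no hydrogen changes its carbon.

Counted from the reactant at its lowest located minimum: electronic energies, gas phase, geometries from B3LYP-D3(BJ)/def2-SVP throughout. This step's barrier reads 15.0 kcal/mol at B3LYP/def2-SVP and 14.1 kcal/mol at B3LYP-D3(BJ)/def2-SVP, a move by -0.9 kcal/mol. Its class, 188 steps computed alike, has a median of -1.3 kcal/mol for that change, with eight of ten from -2.4 kcal/mol to -0.2 kcal/mol: this step lies inside that span. In eight of ten or more of these steps the class's median, added to the barrier at B3LYP/def2-SVP, gave the barrier at B3LYP-D3(BJ)/def2-SVP to within 1.1 kcal/mol: on a next step of the class computed alike allow for that much. For this step too the sum came within the allowance: 13.7 kcal/mol, 0.4 kcal/mol from its barrier at B3LYP-D3(BJ)/def2-SVP; taken as it is, the barrier at B3LYP/def2-SVP misses that at B3LYP-D3(BJ)/def2-SVP by 0.9 kcal/mol; this step is one of the 188 steps counted.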